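In `Clc1ccc([C:1]2=[CH:9][C@H:6]3O[C@@H:3]2[CH:5]=[CH:7]3)cc1` the chlorophenyl group sits on C1, and C1 is joined by a double bond to C9, which carries one hydrogen. The second double bond, C5-C7, has only hydrogens on its two carbons. An oxygen bridge links C3 and C6, the two bridgehead carbons, and each of those holds one hydrogen. C3 is bonded to C1 and C5; C6 is bonded to C9 and C7. The skeleton is a six-membered carbon ring spanned by one oxygen. Every bridgehead touches both double bonds, so the molecule can come apart in two ways.

Path 2 is `Clc1ccc([C:1]2=[CH:9][C@H:6]3O[C@@H:3]2[CH:5]=[CH:7]3)cc1>>Clc1ccc([C:1]#[CH:9])cc1.o1[cH:6][cH:7][cH:5][cH:3]1`. Here C6-C9 and C3-C1 break, and the fragment with the aryl group leaves as the alkyne `[CH:9]#[C:1]c1ccc(Cl)cc1`, beside `[cH:5]1[cH:7][cH:6]o[cH:3]1`. C1-C9 ends as a triple bond. In the furan ring, C6-C7 and C5-C3 gain double-bond character and C7-C5 drops to a single bond.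

Path 1 is `Clc1ccc([C:1]2=[CH:9][C@H:6]3O[C@@H:3]2[CH:5]=[CH:7]3)cc1>>Clc1ccc(-[c:1]2[cH:9][cH:6]o[cH:3]2)cc1.[CH:7]#[CH:5]`. Here C6-C7 and C3-C5 break, and the bare two-carbon unit leaves as `[CH:7]#[CH:5]`, while the aryl group stays on the ring in `Clc1ccc(-[c:1]2[cH:9][cH:6]o[cH:3]2)cc1`. C5-C7 ends as a triple bond; C6-C9 and C1-C3 gain double-bond character and C9-C1 drops to a single bond.

Both paths break two carbon-carbon bonds, form none as drawn, and leave the oxygen in a furan ring. What is open: how far has each pair stretched at its transition state? Do the two bonds of a pair stretch by the same amount? How high is each barrier? What charges do the departing carbons carry?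

A note for later reading: the bond orders are of Wiberg's kind, in the IAO basis and the charges are IAO charges, at B3LYP-D3(BJ)/def2-SVP.

Path 2 comes up now. Its saddle point has C6-C9 at 1.94 Å and C3-C1 at 2.38 Å at the transition state of path 2. Over on path 1, the saddle point has C6-C7 at 2.23 Å and C3-C5 at 2.10 Å at the transition state of path 1. Where do these saddle points stand between reactant and products? The transition state is central in both paths.

Now the heights. The level is ωB97M-V/def2-TZVP//B3LYP-D3(BJ)/def2-SVP in the gas phase and the energies are given in electronic energy, unless something else is named; a barrier is counted from the reactant at its lowest located minimum. Each path has its barrier, and the barrier in electronic energy above the reactant at its lowest located minimum at ωB97M-V/def2-TZVP//B3LYP-D3(BJ)/def2-SVP in the gas phase on path 1, 41.7 kcal/mol, and that on path 2, 41.8 kcal/mol, are about the same. For the gap, the barrier in electronic energy above the reactant at its lowest located minimum at ωB97M-V/def2-TZVP//B3LYP-D3(BJ)/def2-SVP in the gas phase of path 2 and that of path 1 lie 0.1 kcal/mol apart, which counts as about the same. As for a verdict, path 1 and path 2 lie too close to name a winner.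

What sets the two transition states apart, then? The bridgeheads go quickly: the two paths are about the same in the charge on C6 and the charge on C3, all at the transition state.

Next, the balance inside each broken pair. On path 2, C3-C1 at the transition state of path 2, 2.38 Å, is longer than C6-C9, 1.94 Å, and at the transition state of path 2, C6-C9 is less advanced than C3-C1. On path 1, C3-C5 at the transition state of path 1, 2.10 Å, is shorter than C6-C7, 2.23 Å.

Then the carbons that leave as the two-carbon fragment. Of these four carbons, only C1 bears the aryl group. The saddle point of path 2 has a charge of -0.06 e on C1 at the transition state of path 2 and a charge of -0.21 e on C9. That of path 1 has a charge of -0.21 e on C5 at the transition state of path 1 and a charge of -0.22 e on C7.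

What about the product side? The reaction energy in electronic energy between the separate, relaxed molecules of the two sides at ωB97M-V/def2-TZVP//B3LYP-D3(BJ)/def2-SVP in the gas phase on path 2, 14.0 kcal/mol, is lower than that on path 1, 16.4 kcal/mol.

Last, the two barriers once more, from the geometry's own calculation: the barrier in electronic energy above the reactant at its lowest located minimum at B3LYP-D3(BJ)/def2-SVP in the gas phase on path 2, 35.3 kcal/mol, is lower than that on path 1, 37.0 kcal/mol.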